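What barrier do two kinds of calculation on one set of geometries give for the step `CC(C)=[N:6][O:9][CH3:4]>>CC(C)=[N+:6]([O-:9])[CH3:4]`, where does this step stand among its like, and what allowance goes with a next step of its class? A class here gathers steps in which the same bonds change; in this step a carbon-nitrogen bond forms and a carbon-oxygen bond breaks; its fellow members are steps that start from one molecule, from two public data sets, recomputed here. The class takes in which changing bonds share an atom and leaves out all else in a structure; in size the members go up to 10 non-hydrogen atoms. C4-N6 forms and C4-O9 breaks, and the two bonds share the methyl carbon C4. The reactant `[CH3:4][O:9][N:6]=C(C)C` is the methyl ether of acetone oxime, an open chain with no ring in it. Its central carbon bears two methyl groups and is joined by a double bond to N6. N6 has a single bond to O9 as its other neighbour, and both atoms are uncharged as drawn. O9 has two neighbours, N6 and the methyl carbon C4, and C4 bears three hydrogens. C4 stands two bonds away from N6 in the reactant, and N6 and O9 are directly bonded, so the methyl group shifts between neighbouring atoms. The product `CC(C)=[N+:6]([CH3:4])[O-:9]` is a nitrone, an isomer of the reactant, and what is new in it is the methyl group on N6: N6 now has three neighbours and a formal positive charge, and O9 has N6 as its one neighbour and a formal negative charge. Geometries from B3LYP-D3(BJ)/def2-SVP; on them electronic energies in the gas phase, barriers from the minimum at the reactant end of the path. This step's barrier reads 76.5 kcal/mol at B3LYP/def2-SVP and 76.1 kcal/mol at B3LYP-D3(BJ)/def2-SVP, a move by -0.4 kcal/mol. Eight of ten of the 120 steps of its class computed alike show a move between -1.8 kcal/mol and -0.2 kcal/mol, with a median of -0.8 kcal/mol: this step lies inside that span. The class moves by -0.8 kcal/mol in the median, by less than its allowance; on a single step the median may help or not; the barrier at B3LYP-D3(BJ)/def2-SVP of a next step computed alike is estimated by its barrier at B3LYP/def2-SVP with the class's median added, give or take 1.0 kcal/mol: eight of ten or more of the counted steps lay inside. With nothing added this step's barriers at B3LYP/def2-SVP and at B3LYP-D3(BJ)/def2-SVP lie 0.4 kcal/mol apart; adding the median gives 75.7 kcal/mol and leaves 0.4 kcal/mol: within the allowance. This step belongs to the 120 steps counted.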